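Start with the groups, reading along the chain of `C[C:8](=O)[O:4][NH:7][CH2:6][CH:9](C)C`. An acetyl group sits on O4 through its carbonyl carbon C8, and that carbon carries a methyl group and a carbonyl oxygen. O4 is bonded to N7, and N7 carries one hydrogen. N7 is bonded to the methylene carbon C6. C6 is bonded to C9, a carbon with one hydrogen and two methyl groups. So the chain runs from the acetyl carbon through oxygen, nitrogen and the methylene to the carbon with the two methyls.

The step to follow is `C[C:8](=O)[O:4][NH:7][CH2:6][CH:9](C)C>>C[C:8](=O)[CH:9](C)C.[O-:4][NH+:7]=[CH2:6]`. On the right the acetyl group has moved onto C9, which gives the ketone `C[C:8](=O)[CH:9](C)C`. What stays behind is `[CH2:6]=[NH+:7][O-:4]`, with a plus charge drawn on N7 and a minus charge on O4. Reading the two sides against each other, C9-C8 forms, C9-C6 breaks, C8-O4 breaks, and C6-N7 rises to a double bond. That makes two bonds that break and one that forms. At the transition state the reacting atoms C8, O4, N7, C6 and C9 form a ring of five atoms.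

From the groups alone, the forecaster reasoned that C8-O4 would be the weakest link, with the oxygen-nitrogen unit a good leaving group. It expected C8-O4 to change before C9-C8. The acetyl carbon would then slide across toward C9. C9-C6 should give way only at the end, once C9-C8 had formed. On that picture the transition state would be late. The forecaster concluded that the path would run in two stages through one saddle. The forecaster reasoned that a strong carbon-carbon bond and a carbon-oxygen bond would both have to break. From that cost it guessed a figure for the barrier.

Now to the path itself, and to the terms its numbers come in: barriers are counted from the minimum at the reactant end of the path; unless something else is named they are given in electronic energy, in the gas phase, at B3LYP-D3(BJ)/def2-SVP, and bond orders are Wiberg bond orders in the IAO basis.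

Three places in the molecule are worth watching all the way: the gap between C9 and C8, the bond from C9 to C6, and the bond from C8 to O4. In the calculation, at 2% of the stretch of the path in which the bonds change the electronic energy at B3LYP-D3(BJ)/def2-SVP in the gas phase is 38.1 kcal/mol above the minimum at the reactant end of the path, with C9-C8 at 2.58 Å (bond order 0.02), C9-C6 at 1.87 Å (0.89), C8-O4 at 1.36 Å (1.05).

How do the same three stand in the middle of the stretch? At 49% of that stretch the energy is 92.9 kcal/mol, with C9-C8 at 2.19 Å (bond order 0.35), C9-C6 at 2.53 Å (0.39), C8-O4 at 1.54 Å (0.74).

Where does the saddle point sit on this stretch? The transition state comes at 54% of the stretch of the path in which the bonds change.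

How high is it? The climb comes out as a barrier in electronic energy above the minimum at the reactant end of the path at B3LYP-D3(BJ)/def2-SVP in the gas phase that comes to 93.9 kcal/mol. Alongside it stands a barrier in electronic energy above the minimum at the reactant end of the path at ωB97M-V/def2-TZVP//B3LYP-D3(BJ)/def2-SVP in the gas phase that comes to 99.7 kcal/mol.

The blind forecast of 52.0 kcal/mol for the barrier in electronic energy above the minimum at the reactant end of the path at B3LYP-D3(BJ)/def2-SVP in the gas phase was 41.9 kcal/mol too low.

On the position of the saddle point, the blind forecast that the transition state would be late does not hold: judged by how far the bond changes have come, the transition state is central.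

Do the bonds change together or one after the other? Each of the three can be taken in turn. C9-C6 is half changed at 43% of the stretch of the path in which the bonds change. Next, C9-C8 is half changed at 56% of that stretch. For the carbon-oxygen bond, C8-O4 is half changed at 60% of that stretch. The blind forecast that C9-C6 would give way only after C9-C8 had formed does not hold: C9-C6 is half changed first.

At the saddle point itself, C9-C6 is further along than C8-O4 at the transition state.

The blind forecast that the path would run in two stages does not hold: along the path the bonds change in one stage.

Turning to the sequence, the forecast that C8-O4 would change before C9-C8 along the path stays open: the calculation does not settle it.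

One more look at the same three places remains, this time at the close of the stretch. At 100% of the stretch of the path in which the bonds change the electronic energy at B3LYP-D3(BJ)/def2-SVP in the gas phase is 60.2 kcal/mol above the minimum at the reactant end of the path, with C9-C8 at 1.65 Å (bond order 0.91), C9-C6 at 2.94 Å (0.01), C8-O4 at 2.10 Å (0.13).

The point at 100% of that stretch is not the path's end: its energy stands 37.5 kcal/mol above the minimum at the product end of the path.

The calculation gives a 22.7 kcal/mol reaction energy in electronic energy between the minima at the two ends of the path at B3LYP-D3(BJ)/def2-SVP in the gas phase.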